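`C1C[N+:3]([O-:2])=[CH:4]C1.CC[C:7](C(F)F)=[O:1]`

What becomes of C4-O1, O2-C7, C4-N3 and O1-C7 in `C1C[N+:3]([O-:2])=[CH:4]C1.CC[C:7](C(F)F)=[O:1]>>CC[C@@:7]1(C(F)F)[O:2][N:3]2CCC[C@@H:4]2[O:1]1`?

The step drawn here, read from left to right, is a 1,3-dipolar cycloaddition of a nitrone to a carbonyl group.

What stands on the left? The nitrone is `[O-:2][N+:3]1=[CH:4]CCC1`, and its ring has five members. N3 bears a formal positive charge, O2 bears a formal negative charge, and a double bond joins N3 to C4. C4 carries one hydrogen. The partner is the ketone `CC[C:7](=[O:1])C(F)F`. A double bond joins its C7 to O1, and C7 carries an ethyl group and a difluoromethyl group.

Which bonds are new, and which are changed? C4-O1 forms, joining the carbon of the nitrone to the oxygen of the ketone. O2-C7 forms, joining the oxygen of the nitrone to the carbon of the ketone. C4-N3 drops to a single bond, and O1-C7 drops to a single bond.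

What stands on the right? The product is one neutral molecule, `CC[C@:7]1(C(F)F)[O:1][C@H:4]2CCC[N:3]2[O:2]1`. It has two five-membered rings that share one bond. One ring holds two oxygens and a nitrogen, and the other holds that nitrogen and four carbons. The shared bond is C4-N3. N3 and O2 carry no formal charge in the product. C4 and C7 are stereocentres, each drawn with one configuration.

A single level serves throughout, B3LYP-D3(BJ)/def2-SVP in the gas phase, for geometries and harmonic frequencies too; throughout this class two molecules become one; both reaction energies are differences between the separate, relaxed molecules of the two sides, product side less reactant side; each species counts as an ideal gas at 1 atm, 298.15 K.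

This step has an electronic reaction energy of -19.6 kcal/mol; in free energy it stands at -1.1 kcal/mol: a correction of +18.5 kcal/mol.

The entropy term alone comes to +15.9 kcal/mol: the product is one molecule where two moved and turned freely, and that motion is now vibration; zero-point energy and thermal enthalpy make up the other +2.6 kcal/mol of the correction.

Whatever the class, over 22,021 computed steps in which two molecules become one, the largest with 28 non-hydrogen atoms, the median of the corrections is +18.1 kcal/mol and four in five fall between +16.1 kcal/mol and +19.7 kcal/mol; without a class to go by, the estimate is the electronic reaction energy plus 18.1 kcal/mol, give or take 2.0 kcal/mol. The margin is too narrow for some kinds of joining, though, whose correction is only about 15 kcal/mol.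

Counting this class alone, 36 steps give a median correction of +18.1 kcal/mol, four in five between +17.3 kcal/mol and +18.7 kcal/mol; this step's own correction lies inside that range.

To estimate the reaction energy in free energy of a further step of this class, add 18.1 kcal/mol to its electronic reaction energy and allow 0.8 kcal/mol, as far as that range reaches from the median; neither margin says how accurate a reaction energy is at this level: each measures the spread of the correction.

Worked on this step, the rule by the count of molecules gives -1.5 kcal/mol; computed: -1.1 kcal/mol; 0.4 kcal/mol apart, inside the count's margin of 2.0 kcal/mol.

With the class's median instead, -19.6 kcal/mol plus 18.1 kcal/mol makes -1.5 kcal/mol, 0.4 kcal/mol away from the computed -1.1 kcal/mol, inside the class's margin of 0.8 kcal/mol; the two estimates are equally close.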